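Which way and how far does the barrier of this step shift between two kinds of calculation, and what do I allow for on a next step of its class?

Start with the groups that the drawing puts on the reacting atoms: in `C[O:2][CH:9](N)/[C:5](N)=[N:1]/O>>C[O:2][C:5]1(N)[N:1](O)[CH:9]1N`, C9 carries an amino group, a hydrogen and the methoxy oxygen O2, while its neighbour C5 carries a second amino group and a double bond to N1, which in turn carries a hydroxy group. The bonds that change in this step: a carbon-nitrogen bond forms, a carbon-oxygen bond forms, a carbon-oxygen bond breaks and a carbon-nitrogen double bond becomes a single bond; the members of its class, steps that start from one molecule, drawn from a public data set and recomputed here, share this pattern. The class takes in which changing bonds share an atom and leaves out all else in a structure; in size the members go up to 9 non-hydrogen atoms.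

The reactant is an open-chain amidoxime with a methyl group on O2, and the atoms to follow are C9, C5, N1 and O2. C9-O2 breaks and C5-O2 forms, which hands the methoxy group from C9 to its neighbour. C9-N1 forms, joining C9 to the oxime nitrogen, and C5-N1 drops to a single bond. At the saddle point the reacting atoms form a ring of four atoms. The product `C[O:2][C:5]1(N)[CH:9](N)[N:1]1O` holds a new three-membered ring of C5, N1 and C9, in which C5 bears the methoxy group and an amino group, N1 a hydroxy group, and C9 an amino group and a hydrogen.

On geometries from B3LYP-D3(BJ)/def2-SVP throughout: electronic energies in the gas phase, with barriers from the minimum at the reactant end of the path. 66.2 kcal/mol at M06-2X/def2-TZVP, 63.2 kcal/mol at ωB97M-V/def2-TZVP: this step's barrier moves by -3.0 kcal/mol between the two. The 74 steps of its class computed alike show -2.6 kcal/mol in the median for that change, eight of ten between -3.7 kcal/mol and -1.8 kcal/mol: this step lies inside that span. The barrier at ωB97M-V/def2-TZVP of a next step computed alike is estimated by its barrier at M06-2X/def2-TZVP with the class's median added, give or take 1.1 kcal/mol: in the class itself that held for eight of ten or more of the steps. With nothing added this step's barriers at M06-2X/def2-TZVP and at ωB97M-V/def2-TZVP lie 3.0 kcal/mol apart; the class's median added gives a sum of 63.6 kcal/mol, 0.4 kcal/mol away: within the allowance. This step belongs to the 74 steps counted.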